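`C/[N:8]=[CH:9]/[CH:7]=[C:1](/C)[O:2][C:3](C)=O>>C[N:8](/[CH:9]=[CH:7]\[C:1](C)=[O:2])[C:3](C)=O`

`C/[N:8]=[C:9](C1CC1)/[CH:7]=[C:1](/C)[O:2][C:3](C)=O>>C[N:8](/[C:9](C1CC1)=[CH:7]\[C:1](C)=[O:2])[C:3](C)=O`

As drawn, from left to right, either reaction is a 1,5-shift of an acyl group from oxygen to nitrogen.

Common to both reactions is the skeleton: N8 bears a methyl group and is doubly bonded to C9, C9 is joined to C7, and C7 is doubly bonded to C1. C1 carries a methyl group and the oxygen O2, and O2 carries the acetyl group through C3. Each reactant is an imine joined through C7 to an enol acetate. In both, N8-C3 forms and O2-C3 breaks, so the acetyl group passes from O2 to N8; C3 keeps its methyl group and its carbonyl oxygen. In the same step N8-C9 drops to a single bond, C7-C1 drops to a single bond, C9-C7 rises to a double bond and C1-O2 rises to a double bond. The one group that differs stands on C9: the hydrogen member has a hydrogen atom there, the cyclopropyl member a cyclopropyl ring attached through one of its carbons. C9 is bonded to N8, the atom that takes the new bond, and no bond to C9 forms or breaks. In each product N8 is an amide nitrogen carrying methyl, acetyl and C9, C9 is doubly bonded to C7, and C1 is the carbonyl carbon of a methyl ketone, with O2 as its oxygen.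

No lower barrier is named where the two lie within 1.0 kcal/mol; both kinds of energy rest on the geometries computed at B3LYP-D3(BJ)/def2-SVP, and the harmonic frequencies are computed there too; the numbers compared are barriers at B3LYP-D3(BJ)/def2-SVP in the gas phase; the two barriers have the same kind of zero: the reactant at its lowest located minimum; zero-point-corrected means that the zero-point energy of the harmonic vibrations is added to the electronic energy. The barriers in electronic energy are 8.2 kcal/mol for the hydrogen member and 4.9 kcal/mol for the cyclopropyl member; the gap is 3.3 kcal/mol, and the lower barrier is the cyclopropyl member's. The hydrogen member's barrier stands at 8.2 kcal/mol and the cyclopropyl member's at 5.0 kcal/mol in the zero-point-corrected energy, a gap of 3.2 kcal/mol with the cyclopropyl member as the lower. The change from electronic energy to the zero-point-corrected energy moves the hydrogen member's barrier by 0.0 kcal/mol and the cyclopropyl member's by +0.1 kcal/mol; the cyclopropyl member's barrier less the hydrogen member's makes a gap of -3.3 kcal/mol before the change and of -3.2 kcal/mol after, a move of 0.1 kcal/mol. For the 171 pairs counted in this class, which 150 reactions make up, the median size of a barrier's move is 0.2 kcal/mol, that of a gap's move 0.1 kcal/mol; 0.3 kcal/mol or less is the move of eight gaps in ten; of the 104 pairs whose gap is called in electronic energy, the order in the zero-point-corrected energy is the same in 100, the reverse in none and too close to call in 4; this pair is one of those counted. For a further pair of this class, carry the gap over from electronic energy to the zero-point-corrected energy unchanged and allow 0.3 kcal/mol, which covers eight cases of ten; the barriers themselves move at least twice as far: 0.2 kcal/mol in the median against 0.1 kcal/mol; what is counted is what the change of the kind of energy does to a pair's gap, not the error of the harmonic treatment. For this pair the gap's move is 0.1 kcal/mol: within the 0.3 kcal/mol that covers eight cases of ten; the pair's order holds: the cyclopropyl member has the lower barrier in electronic energy and in the zero-point-corrected energy.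

How often such an estimate holds was counted on some computed cases of the class; for further cases it may hold less often.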